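Let us begin with what the forecaster could see: the structures, the bonds that change, the level, the medium and what was asked. It could see no number of the calculation. We keep the same view for a moment and write the step on the board as `O=S(=O)(c1ccccc1)[N:5]=[N+:9]=[N-:8].C/[CH:7]=[CH:4]\[N+](=O)[O-]>>C[C@H:7]1[N:8]=[N:9][N:5](S(=O)(=O)c2ccccc2)[C@H:4]1[N+](=O)[O-]`. The step drawn here, read from left to right, is a 1,3-dipolar cycloaddition of an azide to an alkene. Partner A is `[N-:8]=[N+:9]=[N:5]S(=O)(=O)c1ccccc1`, which bears N5, N8 and N9, and partner B is `C/[CH:7]=[CH:4]\[N+](=O)[O-]`, which bears C4 and C7.

Let us read the drawing slowly. The azide is a chain of three nitrogens with N9 in the middle. N5 is bonded to the sulfur of the sulfonyl group, and N8 stands at the free end. On the alkene, C4 carries the nitro group and C7 carries the methyl group, and each of the two carbons has one hydrogen. The two new bonds are N5-C4 and N8-C7. C4-C7 drops to a single bond. N5-N9 drops to a single bond as well. Reading around the ring of the product, we pass C4, N5, N9, N8 and C7 and return to C4, which makes five atoms. In the product N5 is bonded to sulfur, N9 and C4.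

Now the forecast drawn from these structures. The forecaster reasoned that the sulfonyl group would pull electron density from N5. It mistakenly thought that N5 would be the more electrophilic end of the azide and N8 the more nucleophilic end; in an azide the substituted nitrogen is the nucleophilic end and the terminal nitrogen the electrophilic one. From the structures it expected the nitro group to withdraw from C4 and, again mistakenly, to leave C7 relatively electron-rich; the nitro group in fact makes C7 the electron-poor, electrophilic carbon. The forecaster concluded that the attack of N8 on C7 would lead. It expected the negative charge developing on C4 to be stabilized by the nitro group. It expected N8-C7 to be the shorter forming bond at the transition state and N5-C4 the longer one. The forecaster judged that a reactive azide and an activated alkene should give a barrier below that of a plain alkyl azide on an unactivated alkene. It expected the methyl group on C7 to add some cost. The forecaster pictured both forming bonds as still long at the transition state, and it concluded that the transition state would be central.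

Let us take these questions one at a time, starting with the saddle point itself. In the calculation the path has a single stage, and the transition state carries a single imaginary frequency of 378i cm-1.

We start at the carbon that carries the methyl group. The optimised structure has N8-C7 at 2.04 Å at the transition state. The forecast of 2.05 Å for N8-C7 is 0.01 Å longer than the calculated value and counts as a hit. At the carbon that carries the nitro group we find N5-C4 at 2.11 Å. The forecast of 2.40 Å for N5-C4 is 0.29 Å longer than the calculated value. For scale, the product has N8-C7 at 1.49 Å at the product end of the path and N5-C4 at 1.42 Å.

One convention goes on the board here: by bond order is meant the Wiberg bond order in the IAO basis, by charge the IAO charge, at B3LYP-D3(BJ)/def2-SVP. How far have the bonds come? The saddle point shows N8-C7 with a bond order of 0.42 at the transition state and N5-C4 with a bond order of 0.33. The three bonds of the starting framework show N5-N9 with a bond order of 1.41, C4-C7 with a bond order of 1.44 and N8-N9 with a bond order of 2.07. N8-C7 stands at 43% of its change in bond order, and N5-C4 stands at 32% of its change in bond order. The two forming bonds have made 38% of their change in bond order on average, with a synchronicity of 0.86 at the transition state. Looking at the motion across the saddle point, N8-C7 makes up 64% of the stretching of the two forming bonds in the imaginary mode, and N5-C4 makes up 36% of the stretching of the two forming bonds in the imaginary mode. The blind forecast that the transition state would be central does not hold: the transition state is early.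

We come to the orbitals of the two partners. On this point, the gap from the HOMO of partner B to the LUMO of partner A at B3LYP-D3(BJ)/def2-SVP, 5.7 eV, is larger than the gap from the HOMO of partner A to the LUMO of partner B at B3LYP-D3(BJ)/def2-SVP, 5.3 eV.

That leaves the energies, and for these, the level is ωB97M-V/def2-TZVP//B3LYP-D3(BJ)/def2-SVP in the gas phase and the energies are given in electronic energy, unless something else is named; a barrier is counted from the complex of the two partners. The electronic distortion energy of partner A at B3LYP-D3(BJ)/def2-SVP in the gas phase, 26.8 kcal/mol, is larger than that of partner B, 9.8 kcal/mol. Against this stands an electronic interaction energy of -22.6 kcal/mol between the two distorted partners at the transition state at B3LYP-D3(BJ)/def2-SVP in the gas phase. The step as a whole comes with a reaction energy in electronic energy between the minima at the two ends of the path at ωB97M-V/def2-TZVP//B3LYP-D3(BJ)/def2-SVP in the gas phase that comes to -25.6 kcal/mol. For the climb, the calculation offers a barrier in electronic energy above the separated molecules at B3LYP-D3(BJ)/def2-SVP in the gas phase that comes to 14.1 kcal/mol. Last on the board goes a barrier in electronic energy above the complex of the two partners at ωB97M-V/def2-TZVP//B3LYP-D3(BJ)/def2-SVP in the gas phase that comes to 28.2 kcal/mol. The blind forecast of 22.0 kcal/mol for the barrier in electronic energy above the complex of the two partners at ωB97M-V/def2-TZVP//B3LYP-D3(BJ)/def2-SVP in the gas phase lies 6.2 kcal/mol under the calculated value.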